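`N#CC[N:6]=[N+:1]=[N-:4].C[C:5]1=[C:3](C)C(=O)OC1=O`

Every member of this series joins an organic azide to one and the same anhydride, `C[C:5]1=[C:3](C)C(=O)OC1=O`, and the groups around the reacting atoms can be read straight from the drawings. On the anhydride, C3 and C5 are the two carbons of the ring double bond. Each of them bears one methyl group and one carbonyl carbon of the five-membered anhydride ring. On the azide, the three nitrogens form a chain N6, N1, N4: N4 is the terminal atom with the formal negative charge, N1 is the central atom with the formal positive charge, and N6 is the atom that bears the substituent. The varied group therefore stands directly on a reacting atom. Neither N1 nor N4 carries any group in any member, and the methyl groups on C3 and C5 are the same throughout, so the only site of difference lies on N6.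

For the cyanomethyl member the whole change reads `N#CC[N:6]=[N+:1]=[N-:4].C[C:5]1=[C:3](C)C(=O)OC1=O>>C[C@:5]12C(=O)OC(=O)[C@@:3]1(C)[N:4]=[N:1][N:6]2CC#N`. Two new bonds form, N6-C5 and N4-C3, and no bond breaks as drawn. N6-N1 drops to a single bond, C5-C3 drops to a single bond, and the reacting atoms N6, N1, N4, C3 and C5 form a ring of five atoms at the transition state. The product, `C[C@:3]12[N:4]=[N:1][N:6](CC#N)[C@@:5]1(C)C(=O)OC2=O`, keeps the anhydride ring and gains a second five-membered ring, which shares C3 and C5 with it and holds N6, N1 and N4. The varied group stays on N6, which ends up bonded to C5, to N1 and to the first carbon of that group.

What differs is the group on N6: `N#CC[N:6]=[N+:1]=[N-:4]` has the cyanomethyl group, `CC[N:6]=[N+:1]=[N-:4]` the ethyl group, `C=C[N:6]=[N+:1]=[N-:4]` the vinyl group and `C[N:6]=[N+:1]=[N-:4]` the methyl group. In all four, N6 is bonded to a carbon. The ethyl and methyl groups are saturated groups of carbon and hydrogen alone, with two carbons and one carbon. The cyanomethyl group also places a saturated carbon on N6, but that methylene carbon carries a cyano group, one carbon removed from the reacting nitrogen. The vinyl group places a carbon of a double bond on N6. The four azides thus fall into three kinds as drawn: ethyl and methyl, cyanomethyl, and vinyl.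

The forecaster reasoned that the decisive interaction would be the electron-rich end of the azide donating into the empty orbital of the alkene. It reasoned that more electron density on the azide should lower the barrier and that density on N6 should count most. The forecaster thought that the vinyl group would spread the lone pair of N6 into a larger π system and raise the highest occupied orbital of the dipole. Vinyl was expected to have the lowest barrier of the four. The forecaster judged that ethyl would donate slightly more than methyl by induction, so the ethyl azide should react over a slightly lower barrier than the methyl azide. The cyanomethyl group was expected to drain density from the azide and weaken the key interaction, and that should give it the highest barrier of the set.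

For the energies that come now, the level is ωB97M-V/def2-TZVP//B3LYP-D3(BJ)/def2-SVP in the gas phase and the energies are given in electronic energy, unless something else is named; a barrier is counted from the separated molecules. On the four barriers, the blind forecast that the barriers would rise in the order the vinyl member, the ethyl member, the methyl member and the cyanomethyl member does not hold: in rising order of the barrier in electronic energy above the separated molecules at ωB97M-V/def2-TZVP//B3LYP-D3(BJ)/def2-SVP in the gas phase: the ethyl member, 16.8 kcal/mol, and the methyl member, 17.7 kcal/mol, about the same; the cyanomethyl member, 19.4 kcal/mol, and the vinyl member, 20.2 kcal/mol, about the same. The width of the series comes to a range of 3.4 kcal/mol between the lowest and the highest value of the barrier in electronic energy above the separated molecules at ωB97M-V/def2-TZVP//B3LYP-D3(BJ)/def2-SVP in the gas phase in the series. A second set of barriers accompanies the first, with a range of 3.0 kcal/mol between the lowest and the highest value of the barrier in electronic energy above the separated molecules at B3LYP-D3(BJ)/def2-SVP in the gas phase in the series.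

Which other quantity differs from member to member beside the barrier? The reaction energy is the first candidate. The cyanomethyl azide closes its ring with a reaction energy of -23.2 kcal/mol in electronic energy between the separate, relaxed molecules of the two sides at ωB97M-V/def2-TZVP//B3LYP-D3(BJ)/def2-SVP in the gas phase for the cyanomethyl member. For the ethyl azide the calculation has a reaction energy of -22.4 kcal/mol in electronic energy between the separate, relaxed molecules of the two sides at ωB97M-V/def2-TZVP//B3LYP-D3(BJ)/def2-SVP in the gas phase for the ethyl member. The vinyl azide comes in at a reaction energy of -22.0 kcal/mol in electronic energy between the separate, relaxed molecules of the two sides at ωB97M-V/def2-TZVP//B3LYP-D3(BJ)/def2-SVP in the gas phase for the vinyl member. The methyl azide, finally, gives a reaction energy of -23.3 kcal/mol in electronic energy between the separate, relaxed molecules of the two sides at ωB97M-V/def2-TZVP//B3LYP-D3(BJ)/def2-SVP in the gas phase for the methyl member.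

Next come the distances at the saddle point, where the two new bonds are still being made. N4-C3 at the transition state of the cyanomethyl member, 2.13 Å, is longer than N6-C5, 2.06 Å. N6-C5 at the transition state of the ethyl member, 2.05 Å, is shorter than N4-C3, 2.11 Å. The optimised vinyl structure has lengths of 2.07 Å for N6-C5 and 2.10 Å for N4-C3 at the transition state of the vinyl member. N4-C3 at the transition state of the methyl member, 2.13 Å, is longer than N6-C5, 2.05 Å.

How far have the forming bonds come at that point? By bond order is meant the Wiberg bond order in the IAO basis, at B3LYP-D3(BJ)/def2-SVP. The two forming bonds have made 38% of their change in bond order on average at the transition state of the cyanomethyl member. The two forming bonds have made 39% of their change in bond order on average at the transition state of the ethyl member, and the two forming bonds have made 39% of their change in bond order on average at the transition state of the vinyl member. The two forming bonds have made 39% of their change in bond order on average at the transition state of the methyl member. The transition state is early in all four members.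

How evenly do the two bonds change? The computed structures carry a synchronicity of 1.00 at the transition state of the cyanomethyl member and a synchronicity of 0.99 at the transition state of the ethyl member. Beside these stand a synchronicity of 0.98 at the transition state of the vinyl member and a synchronicity of 0.98 at the transition state of the methyl member. At the transition state of the ethyl member, N6-C5 and N4-C3 are about equally far along. At the transition state of the methyl member, N6-C5 and N4-C3 are about equally far along.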